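Question: for the cleavage of `CC(N)C1(N)COC1` into `C=C(N)C(C)N` and `C=O`, what do the structures alone lead one to forecast for the transition state and the barrier, and what does the calculation return?

The labelled reaction is `CC(N)[C:7]1(N)[CH2:8][O:3][CH2:1]1>>CC(N)[C:7](N)=[CH2:1].[O:3]=[CH2:8]`. The reactant holds a four-membered ring made of C7, C8, O3 and C1. C7 bears an amino group and a carbon side chain with an amino group of its own. C1 and C8 are methylene carbons, each joined to the ring oxygen O3. In the step, C7-C8 breaks and C1-O3 breaks. C7-C1 rises to a double bond, and C8-O3 rises to a double bond.

The forecaster thought at once that a symmetric opening of such a ring should carry an orbital penalty. It reasoned that the two ring bonds would therefore stretch to unequal degrees at the saddle point. The forecaster argued that stretching C7-C8 should leave an electron deficiency on C7, which the neighbouring nitrogen lone pair could stabilise by conjugation. For C1-O3 it expected no comparable help, since C1 is a plain methylene carbon. The forecaster concluded that C7-C8 should be the longer of the two distances at the transition state, and that C1-O3 should be shorter yet clearly beyond a normal single bond. On the energy, the forecaster reasoned that two sigma bonds would have to be weakened before the new pi bonds could pay anything back. It expected the amino group and the growing conjugation of the enamine to take something off that cost, but it expected the barrier to stay high. The forecaster assumed that the gains and the losses of the step would roughly balance, so the transition state should sit midway between reactant and products.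

Now the calculation, beginning with its geometry. At the saddle point the reacting atoms form a ring of four atoms, and the path runs in one stage. The vibrational analysis returns a single imaginary frequency of 1212i cm-1. The carbon-carbon ring bond starts from a C7-C8 distance of 1.55 Å at the reactant end of the path, and the optimised saddle point has a C7-C8 distance of 1.92 Å at the transition state. The forecast of 2.25 Å for C7-C8 was 0.33 Å too long. The carbon-oxygen ring bond starts from a C1-O3 distance of 1.43 Å at the reactant end of the path and reaches a C1-O3 distance of 2.08 Å at the transition state. For this distance, the forecast of 2.05 Å for C1-O3 was 0.03 Å too short, which counts as a hit. The forecast that C7-C8 would be the longer of the two distances at the transition state does not hold: C1-O3 is the longer.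

How far have the bonds come? A word on definitions is due here: the charges are IAO charges and the bond orders are of Wiberg's kind, in the IAO basis. Of the ring bonds, C7-C8 has made 52% of its change in bond order at the transition state, and C1-O3 has made 64% of its change in bond order. As a summary figure, the two breaking bonds have made 58% of their change in bond order on average. The two bonds that remain show a C7-C1 bond order of 1.25 and a C8-O3 bond order of 1.32. On the position of the saddle point along the path, the blind forecast that the transition state would be central holds: the saddle point is central.

How high is the climb? The convention comes before any energy: what follows is electronic energy at B3LYP-D3(BJ)/def2-SVP in the gas phase wherever nothing else is named, with each barrier counted from the minimum at the reactant end of the path. The two ends of the path are separated by a reaction energy of -5.4 kcal/mol in electronic energy between the minima at the two ends of the path at B3LYP-D3(BJ)/def2-SVP in the gas phase. Single points on the same geometries yield a 72.3 kcal/mol barrier in electronic energy above the minimum at the reactant end of the path at M06-2X/def2-TZVP//B3LYP-D3(BJ)/def2-SVP in the gas phase. The other functional yields a 70.7 kcal/mol barrier in electronic energy above the minimum at the reactant end of the path at ωB97M-V/def2-TZVP//B3LYP-D3(BJ)/def2-SVP in the gas phase. The optimisation itself finds a 67.8 kcal/mol barrier in electronic energy above the minimum at the reactant end of the path at B3LYP-D3(BJ)/def2-SVP in the gas phase. The blind forecast of 52.0 kcal/mol for the barrier in electronic energy above the minimum at the reactant end of the path at B3LYP-D3(BJ)/def2-SVP in the gas phase was 15.8 kcal/mol too low.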